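`CC(N)[C:4](C[CH:7]=[O:8])([OH:6])[CH2:3]O`

Four bonds carry this case, C7-C3, O8-H6, C3-C4 and O6-H6, and you find all their atoms in the labelled reaction: `CC(N)[C:4](C[CH:7]=[O:8])([OH:6])[CH2:3]O>>CC(N)[C:4](C[CH:7]([OH:8])[CH2:3]O)=[O:6]`. The bonds that change in this step: a carbon-carbon bond forms, a hydrogen-oxygen bond forms, a carbon-carbon bond breaks, a hydrogen-oxygen bond breaks, a carbon-oxygen single bond becomes a double bond and a carbon-oxygen double bond becomes a single bond; the members of its class, steps that start from one molecule, drawn from two public data sets and recomputed here, share this pattern. The class takes in which changing bonds share an atom and leaves out all else in a structure; in size the members go up to 10 non-hydrogen atoms. Look at the reactant, a single open-chain molecule. What is C4? It is a carbon with no hydrogen and four neighbours: the hydroxyl oxygen O6, which carries H6; the methylene carbon C3; a second methylene carbon; and a carbon that bears a methyl group and an amino group. And C3? It is a methylene carbon with an unlabelled hydroxyl group of its own. The second methylene links C4 to C7, an aldehyde carbon that bears one hydrogen and is double-bonded to O8. You can see that C4 and C7 stand one methylene apart. Which bonds change, and between which atoms? C3-C4 breaks and C7-C3 forms. O6-H6 breaks and O8-H6 forms, with H6 changing partners between the two oxygens. C4-O6 rises to a double bond, and C7-O8 drops to a single bond. Now count the atoms that these changes touch: C3, C4, O6, H6, O8 and C7. At the saddle point they form a ring of six atoms. What is new in the product? C4 is a ketone carbon, its remaining neighbours being the methylene and the carbon with the amino group. C7 is a secondary alcohol carbon: it bears O8 with the former H6 on it, one hydrogen, the methylene and C3. In this class one molecule passes through the saddle point; its barriers here are measured from the minimum at the reactant end of the path, at B3LYP-D3(BJ)/def2-SVP, on that level's own geometries and harmonic frequencies, the gas ideal at 1 atm, 298.15 K. The Gibbs free energy of activation is the electronic barrier plus the changes in zero-point energy and thermal enthalpy, plus the entropy term, which is minus the temperature times the change in entropy. In free energy the barrier of this step reads 58.0 kcal/mol, in electronic energy 59.6 kcal/mol: they differ by the correction, -1.6 kcal/mol. Among 162 steps of this class the correction runs from -4.0 kcal/mol to -1.5 kcal/mol in four cases of five, with -2.6 kcal/mol as its median; the step told here lies inside that range. An estimate for a further step of the class: its electronic barrier with 2.6 kcal/mol taken off, give or take 1.4 kcal/mol; at least four counted steps in five bear that out. 59.6 kcal/mol less 2.6 kcal/mol leaves 57.0 kcal/mol; computed: 58.0 kcal/mol; the gap, 1.0 kcal/mol, lies inside the margin. On the same geometries the more reliable ωB97M-V/def2-TZVP gives this step an electronic barrier of 66.6 kcal/mol.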